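Put yourself in the seat of somebody who has only the drawing, `c1ccc(C[C@H:5]([CH:8]=[CH2:3])[O:4][C:2]#[N:1])cc1>>c1ccc(C/[CH:5]=[CH:8]\[CH2:3][N:1]=[C:2]=[O:4])cc1`, and no computer. The forecaster thought at once of a shift running through a cyclic arrangement of the reacting atoms, with no intermediate along the way.

You can read the bookkeeping off the structures yourself. In `c1ccc(C[C@H:5]([CH:8]=[CH2:3])[O:4][C:2]#[N:1])cc1` the cyanate group hangs on C5 through O4, and C5 also carries the benzyl group and the vinyl group. In `c1ccc(C/[CH:5]=[CH:8]\[CH2:3][N:1]=[C:2]=[O:4])cc1` the nitrogen sits on C3. O4-C5 breaks and N1-C3 forms. C5-C8 and C2-O4 rise to double bonds, C8-C3 drops to a single bond, and N1-C2 drops from a triple to a double bond. The reacting atoms N1, C2, O4, C5, C8 and C3 close a ring of six atoms at the transition state.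

How high did the forecaster expect the climb to be? The forecaster reasoned that trading the carbon-oxygen bond for a carbon-nitrogen bond, with a cumulated isocyanate as the outcome, should release much energy and should therefore make the step easy. It reasoned that the benzyl group on C5 would weaken the breaking bond by steadying some positive character there. The forecaster argued that the cis alkene in the product would demand an unfavourable placement of the benzyl group in the cyclic arrangement, and that this would add to the cost. The guessed barrier should for that reason sit above what the forecaster would give the trans route.

And the geometry? The forecaster expected the breaking bond to be stretched and the forming bond to be the longer of the two partial bonds. The forecaster pictured both partial bonds at about the midpoint of their change, so the transition state would be central.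

Now to the calculation, and you start with the geometry. The optimised saddle point has a single imaginary frequency of 270i cm-1. Look at the breaking bond: it begins as O4-C5 at 1.49 Å at the reactant end of the path, and the saddle point shows O4-C5 at 2.06 Å at the transition state. On this distance, the forecast of 1.98 Å for O4-C5 came out 0.08 Å too short, which counts as a hit. What about the new bond? The computed structure has N1-C3 at 2.44 Å, against N1-C3 at 1.44 Å at the product end of the path. The blind forecast of 2.25 Å for N1-C3 at the transition state came out 0.19 Å too short.

Distances tell you where the atoms stand; how far have the bonds themselves come? A word on the convention: bond orders are Wiberg bond orders in the IAO basis and charges are IAO charges, at B3LYP-D3(BJ)/def2-SVP. For the bond being given up, O4-C5 has made 62% of its change in bond order at the transition state. For the bond being made, N1-C3 has made 18% of its change in bond order. You can also take the pair as one: on average the two forming and breaking bonds stand at 40% of their change in bond order. As for where the saddle point lies on the path, the blind forecast that the transition state would be central does not hold: this is an early transition state.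

That leaves the energy, which again needs its convention: the level is ωB97M-V/def2-TZVP//B3LYP-D3(BJ)/def2-SVP in the gas phase and the energies are given in electronic energy, unless something else is named; a barrier is counted from the reactant at its lowest located minimum. Across the whole step the calculation finds a reaction energy in electronic energy between the separate, relaxed molecules of the two sides at ωB97M-V/def2-TZVP//B3LYP-D3(BJ)/def2-SVP in the gas phase that comes to -23.5 kcal/mol. How high is the climb? The saddle point stands for a barrier in electronic energy above the reactant at its lowest located minimum at ωB97M-V/def2-TZVP//B3LYP-D3(BJ)/def2-SVP in the gas phase that comes to 20.1 kcal/mol. Regarding that height, the blind forecast of 24.0 kcal/mol for the barrier in electronic energy above the reactant at its lowest located minimum at ωB97M-V/def2-TZVP//B3LYP-D3(BJ)/def2-SVP in the gas phase came out 3.9 kcal/mol too high.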